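The groups at the reacting atoms can be read directly from the drawn reaction, `[H]/[N:1]=[C:6](\C)CC.N[CH:4]([OH:5])[CH3:7]>>N[CH:4]=[O:5].CC[C:6](C)([NH2:1])[CH3:7]`. The first molecule is an imine: its carbon, C6, bears a methyl group and an ethyl group and holds no hydrogen, and its nitrogen, N1, bears one hydrogen. The second molecule is an amino alcohol with both heteroatoms on one carbon: C4 bears an amino group, a hydroxyl group through O5, one hydrogen and the methyl group whose carbon is C7. H5 is the hydroxyl hydrogen on O5. No formal charge is drawn on any species.

A class means here the same pattern of bonds that form, break or change their order, between the same elements; its members are steps of two public data sets, computed anew.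

Between these two neutral molecules, the step carries the methyl group of C7 from C4 to C6 and carries H5 from O5 to N1. Two bonds form, C7-C6 and H5-N1. Two bonds break, C4-C7 and O5-H5. In the same step, C4-O5 rises to a double bond and C6-N1 drops to a single bond. At the saddle point the reacting atoms form a ring of six atoms, which runs C4, C7, C6, N1, H5, O5 and back to C4. The three hydrogens on C7 stay on that carbon as drawn. The amino group and the hydrogen on C4 also stay in place, as do the methyl and ethyl groups on C6.

The products are formamide, in which C4 is now a carbonyl carbon, and a primary amine. In the amine, C6 now bears two methyl groups, an ethyl group and the nitrogen N1, and N1 bears two hydrogens.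

Gas phase, electronic energies, barriers from the separated molecules; the geometries come from B3LYP-D3(BJ)/def2-SVP. At M06-2X/def2-TZVP this step's barrier is 61.6 kcal/mol, at ωB97M-V/def2-TZVP 61.5 kcal/mol: a move by -0.1 kcal/mol. Of its class 130 steps are computed alike: for them that move has a median of +0.6 kcal/mol, and eight of ten lie between -0.6 kcal/mol and +1.4 kcal/mol: this step lies inside that span. Add the class's median to a barrier at M06-2X/def2-TZVP: in eight of ten or more of these steps the sum lay within 1.2 kcal/mol of the barrier at ωB97M-V/def2-TZVP; on a next step of the class allow for as much. For this step the sum is 62.2 kcal/mol and the barrier at ωB97M-V/def2-TZVP 61.5 kcal/mol: 0.7 kcal/mol apart, within the allowance; with nothing added the two barriers lie 0.1 kcal/mol apart; this step is itself among the 130 steps counted.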